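Take the alkene `COC([CH:3]=[C:4](C)C)OC` as drawn: C4 carries two methyl groups, and C3 carries one hydrogen and the acetal carbon with its two methoxy groups. The partner `[N-:1]=[N+:5]=[O:2]` is a chain of three atoms, with the formal negative charge on the terminal N1, the formal positive charge on the central N5, and O2 at the other end. Each end of that chain must find one alkene carbon, and two pairings exist. Which end meets which carbon?

On the methyl-bearing carbon at oxygen path, drawn as `[N-:1]=[N+:5]=[O:2].COC(OC)[CH:3]=[C:4](C)C>>COC(OC)[C@H:3]1[N:1]=[N:5][O:2][C:4]1(C)C`, O2-C4 forms and N1-C3 forms. On the methyl-bearing carbon at nitrogen path, drawn as `[N-:1]=[N+:5]=[O:2].COC(OC)[CH:3]=[C:4](C)C>>COC(OC)[C@H:3]1[O:2][N:5]=[N:1][C:4]1(C)C`, O2-C3 forms and N1-C4 forms. The count is alike on both routes: two bonds form, C3-C4 drops to a single bond, and O2-N5 drops to a single bond. Each product holds a ring of five atoms, made of O2, N5, N1, C3 and C4.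

What could be argued before any energy is in hand? The forecaster reasoned that the two methyl groups would make the alkene the electron-rich partner. The forecaster reasoned that the decisive interaction would be donation from the alkene into the dipole. It reasoned that the largest donor coefficient would sit on C3, and that a cation developing at C4 would be cushioned by the two methyl groups. The forecaster judged that the acetal carbon would leave this polarization in place. The forecaster judged that N1 should reach for C3 and that O2 should close onto C4. The forecaster thought that the opposite pairing would ask the acetal-bearing carbon to carry the positive character. The forecaster expected that the methyl-bearing carbon at oxygen path would have the lower barrier, and it guessed a size for the gap.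

Unless something else is named, an energy here is an electronic energy at ωB97M-V/def2-TZVP on geometries from B3LYP-D3(BJ)/def2-SVP in the gas phase and a barrier is counted from the complex of the two partners. As to the direction, the blind forecast that the methyl-bearing carbon at oxygen path would have the lower barrier holds: the barrier in electronic energy above the complex of the two partners at ωB97M-V/def2-TZVP//B3LYP-D3(BJ)/def2-SVP in the gas phase on the methyl-bearing carbon at oxygen path, 31.4 kcal/mol, is lower than that on the methyl-bearing carbon at nitrogen path, 33.8 kcal/mol. The blind forecast of 3.0 kcal/mol for the gap by which the methyl-bearing carbon at oxygen path would lie below the other, both barriers taken in electronic energy above the complex of the two partners at ωB97M-V/def2-TZVP//B3LYP-D3(BJ)/def2-SVP in the gas phase, came out 0.6 kcal/mol too large, which counts as a hit.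

A barrier is one number, and a sceptic wants the bonds behind it. Their measure needs defining first: bond orders are Wiberg bond orders in the IAO basis and charges are IAO charges, at B3LYP-D3(BJ)/def2-SVP. How far have the new bonds come at each saddle point? The transition state is early in both paths. Path by path, O2-C4 stands at 33% of its change in bond order at the transition state of the methyl-bearing carbon at oxygen path, and N1-C3 stands at 45% of its change in bond order. For the rival orientation, O2-C3 stands at 35% of its change in bond order at the transition state of the methyl-bearing carbon at nitrogen path, and N1-C4 stands at 44% of its change in bond order.

What, then, is the verdict between the two paths? The methyl-bearing carbon at oxygen path is favoured over the methyl-bearing carbon at nitrogen path, of the paths computed. In the calculation, the barrier in electronic energy above the complex of the two partners at ωB97M-V/def2-TZVP//B3LYP-D3(BJ)/def2-SVP in the gas phase of the methyl-bearing carbon at oxygen path lies 2.4 kcal/mol below that of the methyl-bearing carbon at nitrogen path.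

Where could a difference between the two transition states sit? Start with the end atoms of the chain: the two paths are about the same in the charge on O2 and the charge on N1, all at the transition state. The alkene carbons are the next atoms to ask about. The calculation places a charge of 0.11 e on C4 at the transition state of the methyl-bearing carbon at oxygen path beside a charge of -0.16 e on C3. Its counterpart has a charge of 0.05 e on C4 at the transition state of the methyl-bearing carbon at nitrogen path beside a charge of -0.10 e on C3.

And what of the far end of each path, the two rings? The reaction energy in electronic energy between the minima at the two ends of the path at ωB97M-V/def2-TZVP//B3LYP-D3(BJ)/def2-SVP in the gas phase on the methyl-bearing carbon at oxygen path, -7.6 kcal/mol, is higher than that on the methyl-bearing carbon at nitrogen path, -10.0 kcal/mol.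

One check remains for a sceptic: what do the barriers look like at the level that supplied the geometries? There the calculation has a 27.4 kcal/mol barrier in electronic energy above the complex of the two partners at B3LYP-D3(BJ)/def2-SVP in the gas phase on the methyl-bearing carbon at oxygen path. Its rival comes to a 29.5 kcal/mol barrier in electronic energy above the complex of the two partners at B3LYP-D3(BJ)/def2-SVP in the gas phase on the methyl-bearing carbon at nitrogen path.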